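Which bonds are made and broken in `CO[B:8](OC)[CH2:3]/[CH:2]=[CH:1]\C.C[CH:7]=[O:5]>>CO[B:8](OC)[O:5][C@@H:7](C)[C@H:1](C)[CH:2]=[CH2:3]`, and what stands on each side of it?

C1-C7 and B8-O5 have to be made, and C3-B8 has to be broken. As drawn, from left to right, this step is an allylboration of an aldehyde. On the left stand two molecules. The first is a boronic ester: B8 carries two methoxy groups and the methylene carbon C3, C3 is bonded to C2, and C2 is joined by a double bond to C1, which bears a methyl group. The methyl group on C1 and C3 stand on the same side of that double bond. The second molecule is acetaldehyde, in which C7 bears a methyl group and a hydrogen and is joined to O5 by a double bond. On the right stands one molecule, a borate ester, in which B8 is bonded to three oxygens: O5 and the two of the methoxy groups. The new C1-C7 bond links two carbons that each bear a methyl group and a hydrogen, and both are drawn as stereocentres. O5-C7 drops to a single bond. C1-C2 drops to a single bond, and C2-C3 rises to a double bond, which leaves C3 as a methylene end of a vinyl group on C1.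

The geometries come from B3LYP-D3(BJ)/def2-SVP and stay the same at both levels; a reaction energy is the difference between the separate, relaxed molecules of the two sides; the comparison is of electronic energies in the gas phase. From B3LYP/def2-SVP to B3LYP-D3(BJ)/def2-SVP this step's reaction energy goes from -38.3 kcal/mol to -44.0 kcal/mol, a shift of -5.7 kcal/mol. Among the 98 steps counted for this class, the median shift is -5.9 kcal/mol, with eight of ten between -7.0 kcal/mol and -4.7 kcal/mol; this step, one of those counted, lies inside that span. With a further step of this class in hand, take 5.9 kcal/mol off the value at B3LYP/def2-SVP, and the result estimates its reaction energy at B3LYP-D3(BJ)/def2-SVP, allowing 1.2 kcal/mol (how far the span above reaches from its median); that margin is on the change of level alone. On this step: -38.3 kcal/mol less 5.9 kcal/mol gives -44.2 kcal/mol; the value computed at B3LYP-D3(BJ)/def2-SVP is -44.0 kcal/mol, 0.2 kcal/mol away, inside the margin.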